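The drawing names the groups at the reacting atoms: `N#CC[N:7]=[N+:9]=[N-:2].COC[C:8]#[CH:3]>>COC[c:8]1[n:7](CC#N)[n:9][n:2][cH:3]1`. The step drawn here, read from left to right, is a 1,3-dipolar cycloaddition of an azide to an alkyne. In the azide `N#CC[N:7]=[N+:9]=[N-:2]`, the chain of three nitrogens runs from N7 through N9 to N2. N7 carries a methylene group that bears the cyano group, N9 has the formal positive charge, and N2, the terminal atom, has the formal negative charge. In the alkyne `COC[C:8]#[CH:3]`, C8 carries a methylene group that bears the methoxy group, and C3, the other end of the triple bond, carries a hydrogen. N7-C8 forms, and N2-C3 forms in the same step. These two new bonds join the ends of the azide to the ends of the alkyne, and the product `COC[c:8]1[n:7](CC#N)[n:9][n:2][cH:3]1` has a ring of five atoms: N7, N9, N2, C3 and C8. C8-C3, drawn as a triple bond in the alkyne, is now a ring bond, as is N9-N2, and the formal charges on N9 and N2 are gone. The cyanomethyl group on N7 and the methoxymethyl group on C8 stand on adjacent ring atoms. The structures are the gas-phase ones throughout, and a solvent model is laid on them in single-point calculations; every barrier here is an electronic energy at B3LYP-D3(BJ)/def2-SVP; every barrier is taken from the separated molecules. This step's barrier stands at 8.4 kcal/mol in the gas phase and at 10.3 kcal/mol in a conductor-like polarizable continuum model of toluene: a change of +1.9 kcal/mol. With 486 steps of this class counted, the same change of medium shifts the barrier by +1.1 kcal/mol in the median, and by +0.6 kcal/mol to +1.7 kcal/mol in eight of ten; this step is one of the counted; it lies above that span. As for a further step of this class, the estimate of the barrier in the conductor-like model of toluene is the value in the gas phase plus 1.1 kcal/mol; the margin on that is 0.6 kcal/mol, the farthest that the span runs from its median; such a margin leaves the continuum model's own error aside; more than half of the median shift is margin here (0.6 kcal/mol of 1.1 kcal/mol): the direction carries to a further step, the size much less so. For the step at hand, 8.4 kcal/mol plus 1.1 kcal/mol gives 9.5 kcal/mol, and the calculation in the conductor-like model of toluene has 10.3 kcal/mol, so that 0.8 kcal/mol lies between the two, outside the margin; had nothing been added, 1.9 kcal/mol would lie between the two. This step's gas-phase barrier is better taken from ωB97M-V/def2-TZVP, which on the same geometries gives 15.4 kcal/mol.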